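`COC(=O)[C:7]1=[C:2](c2cccnc2)[O:4][C:3](=[O:5])[C:9]1=[O:1]`

O4-C3 and C3-C9 are the two bonds that have to break, and the reaction as drawn is `COC(=O)[C:7]1=[C:2](c2cccnc2)[O:4][C:3](=[O:5])[C:9]1=[O:1]>>COC(=O)[C:7]([C:2](c1cccnc1)=[O:4])=[C:9]=[O:1].[C-:3]#[O+:5]`. The step drawn here, read from left to right, is a loss of carbon monoxide from a furan-2,3-dione to an alpha-oxoketene.

The reactant `COC(=O)[C:7]1=[C:2](c2cccnc2)[O:4][C:3](=[O:5])[C:9]1=[O:1]` is a five-membered ring with one oxygen in it. Read by its labels, the ring runs from C7 through C2, O4, C3 and C9 and back to C7, and C7-C2 is its carbon-carbon double bond. C7 carries the methyl ester group. C2 carries a pyridine ring, bonded through a carbon that stands two bonds from the ring nitrogen. O4 links C2 to C3, while C3 and C9 are neighbouring carbonyl carbons, with O5 double-bonded to C3 and O1 double-bonded to C9.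

The right-hand side holds two molecules, and no pair of atoms there is newly bonded. The larger one is `COC(=O)[C:7](=[C:9]=[O:1])[C:2](=[O:4])c1cccnc1`, an open chain. In it, O4 remains on C2 and O4-C2 rises to a double bond, which makes C2 a ketone carbon between the pyridine ring and C7. C7-C2 drops to a single bond. C9-C7 rises to a double bond, and C9 becomes the middle carbon of the ketene unit, with C7 on one side and O1 on the other. The second molecule is carbon monoxide, `[C-:3]#[O+:5]`, made up of C3 and O5. C3-O5 rises to a triple bond, with a formal negative charge on C3 and a formal positive charge on O5.

Each reaction energy is taken between the separate, relaxed molecules of the two sides; all energies are electronic energies in the gas phase; only the level of the energy changes: the geometries are those of B3LYP-D3(BJ)/def2-SVP. The reaction energy of this step is 18.1 kcal/mol at B3LYP/def2-SVP, 21.1 kcal/mol at B3LYP-D3(BJ)/def2-SVP, a shift of +3.0 kcal/mol. Among the 350 steps counted for this class, the shift has a median of +3.0 kcal/mol, eight of ten from +2.6 kcal/mol to +3.2 kcal/mol; this step, one of those counted, lies inside that span. As to a further step of the class, add 3.0 kcal/mol to the value at B3LYP/def2-SVP, and the result estimates its reaction energy at B3LYP-D3(BJ)/def2-SVP, give or take 0.4 kcal/mol (how far the span above reaches from its median); such a margin covers the move from one level to the other and says nothing of the error left at the second. On this step 18.1 kcal/mol plus 3.0 kcal/mol gives 21.1 kcal/mol, which is the value computed at B3LYP-D3(BJ)/def2-SVP to the tenth. This step's reaction energy is better taken from ωB97M-V/def2-TZVP, which on the same geometries gives +11.4 kcal/mol.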